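Notes on this step, structures first: `CC[C:6](=[O:7])/[CH:9]=[C:1](/C)[O:2][C:3](=O)CC#N>>CC/[C:6]([O:7][C:3](=O)CC#N)=[CH:9]/[C:1](C)=[O:2]`. An ethyl group sits on C6, a methyl group on C1 and a single hydrogen on C9, and C3 carries its own carbonyl oxygen plus a methylene group that ends in the cyano group. As drawn, from left to right, this step is a 1,5-shift of an acyl group between the two oxygens of an enol ester of a 1,3-dicarbonyl compound.

The reactant, `CC[C:6](=[O:7])/[CH:9]=[C:1](/C)[O:2][C:3](=O)CC#N`, holds a chain of five atoms: O2, C1, C9, C6, O7. The chain has one double bond between C1 and C9 and another between C6 and O7. C6 is a ketone carbon, and O7 is bonded to C6 alone. O2 is the ester oxygen, bonded to C1 on one side and to C3 on the other, and that is where the cyanoacetyl group hangs from the chain. C3 is the atom that changes partner: O2-C3 breaks and O7-C3 forms. The chain reorganises in the same step. C6-C9 rises to a double bond and C1-O2 rises to a double bond, while O7-C6 drops to a single bond and C9-C1 drops to a single bond. The ethyl and methyl groups, the carbonyl oxygen on C3, the methylene group and the cyano group all keep their bonds.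

The product, `CC/[C:6](=[CH:9]/[C:1](C)=[O:2])[O:7][C:3](=O)CC#N`, has the cyanoacetyl group on O7. C6 is now an enol carbon bearing the ethyl group and that ester oxygen, and C1 is a ketone carbon bearing the methyl group. The two ends of the chain carry different alkyl groups, so the product is an isomer of the reactant and a different molecule.

Counted from the reactant at its lowest located minimum: electronic energies, gas phase, geometries from B3LYP-D3(BJ)/def2-SVP throughout. This step's barrier is 11.2 kcal/mol at B3LYP/def2-SVP and 10.7 kcal/mol at B3LYP-D3(BJ)/def2-SVP: it moves by -0.5 kcal/mol. Eight of ten of the 160 steps of its class computed alike show a move between -1.7 kcal/mol and +0.3 kcal/mol, with a median of -0.1 kcal/mol: this step lies inside that span. A small median move, -0.1 kcal/mol: on a next step of this class computed alike allow for 1.6 kcal/mol around the barrier at B3LYP/def2-SVP with the median added: so near the sum came to the barrier at B3LYP-D3(BJ)/def2-SVP in eight of ten or more of these steps. Held against this step: the sum, 11.1 kcal/mol, lies 0.4 kcal/mol from the barrier at B3LYP-D3(BJ)/def2-SVP, 10.7 kcal/mol: inside the allowance.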